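Start with the drawing. In `c1ccc([C:2]#[N+:1][S-:6])cc1` a phenyl ring sits on C2, N1 stands between C2 and S6, and S6 is the chain end, with the formal negative charge and no substituent. In `C[Se][CH:4]=[CH2:8]` a methylselanyl group sits on C4, while C8 is a bare methylene end. So each molecule brings two reacting ends, and these can pair up in two ways.

One pairing is the substituted carbon at carbon path: `c1ccc([C:2]#[N+:1][S-:6])cc1.C[Se][CH:4]=[CH2:8]>>C[Se][C@H:4]1[C:2](c2ccccc2)=[N:1][S:6][CH2:8]1`. Here C2-C4 forms and S6-C8 forms. The other pairing is the substituted carbon at sulfur path: `c1ccc([C:2]#[N+:1][S-:6])cc1.C[Se][CH:4]=[CH2:8]>>C[Se][C@H:4]1[S:6][N:1]=[C:2](c2ccccc2)[CH2:8]1`. Here C2-C8 forms and S6-C4 forms. The names say where the selenium-bearing carbon C4 ends up: bonded to C2 in one product, bonded to S6 in the other.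

Both products have a five-membered ring built from sulfur, nitrogen and three carbons: `C[Se][C@@H:4]1[CH2:8][S:6][N:1]=[C:2]1c1ccccc1` and `C[Se][C@@H:4]1[CH2:8][C:2](c2ccccc2)=[N:1][S:6]1`. They hold the same atoms, joined differently. On both paths the double bond between C4 and C8 drops to a single bond, and the triple bond between N1 and C2 drops to a double bond. In the first ring, C2 with its phenyl group stands right next to C4 with its methylselanyl group, and S6 is bonded to the methylene C8. In the second ring, the methylene C8 stands between those two carbons, and S6 is bonded to C4.

What should decide between the two pairings? The forecaster reasoned that the lone pairs on selenium would raise the filled pi orbital of the alkene and place its largest coefficient on C8. It thought that the empty orbital of the other molecule would be concentrated on C2. It reasoned that the best overlap would pair C8 with C2 and C4 with S6. It argued that the other pairing would deliver the methylselanyl group right next to the phenyl ring on C2. The forecaster expected that the substituted carbon at sulfur path would have the lower barrier.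

The level is ωB97M-V/def2-TZVP//B3LYP-D3(BJ)/def2-SVP in the gas phase, the energies are given in electronic energy and a barrier is counted from the separated molecules, unless something else is named. On the two barriers, the blind forecast that the substituted carbon at sulfur path would have the lower barrier does not hold: the barrier in electronic energy above the separated molecules at ωB97M-V/def2-TZVP//B3LYP-D3(BJ)/def2-SVP in the gas phase on the substituted carbon at carbon path, 9.3 kcal/mol, and that on the substituted carbon at sulfur path, 9.2 kcal/mol, are about the same.

What do the two saddle points look like? The bond orders are of Wiberg's kind, in the IAO basis, at B3LYP-D3(BJ)/def2-SVP.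

Take the substituted carbon at carbon path, with C4 heading for C2 and C8 heading for S6. Its optimised saddle point has C2-C4 at 2.28 Å and S6-C8 at 2.66 Å at the transition state of the substituted carbon at carbon path. On the bond orders, C2-C4 has covered 28% of the way to its product bond order, and S6-C8 has covered 30% of the way to its product bond order. S6-C8 and C2-C4 are about equally far along at the transition state of the substituted carbon at carbon path.

Switch to the substituted carbon at sulfur path, with C4 heading for S6 and C8 heading for C2. In the calculation its saddle point has C2-C8 at 2.20 Å and S6-C4 at 2.94 Å at the transition state of the substituted carbon at sulfur path. For the bond orders here, C2-C8 has covered 31% of the way to its product bond order, and S6-C4 has covered 20% of the way to its product bond order. As for where the saddle points sit along the paths, the transition state is early in both paths.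

Back to energy, with the two barriers side by side: the barrier in electronic energy above the separated molecules at ωB97M-V/def2-TZVP//B3LYP-D3(BJ)/def2-SVP in the gas phase of the substituted carbon at sulfur path and that of the substituted carbon at carbon path lie 0.1 kcal/mol apart, which counts as about the same. The substituted carbon at sulfur path and the substituted carbon at carbon path lie too close to name a winner.

Next the product side, where the reaction energy in electronic energy between the separate, relaxed molecules of the two sides at ωB97M-V/def2-TZVP//B3LYP-D3(BJ)/def2-SVP in the gas phase on the substituted carbon at carbon path, -52.8 kcal/mol, and that on the substituted carbon at sulfur path, -52.9 kcal/mol, are about the same.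

Finally, the same two saddle points at the level of the geometries: the barrier in electronic energy above the separated molecules at B3LYP-D3(BJ)/def2-SVP in the gas phase on the substituted carbon at sulfur path, 3.4 kcal/mol, is lower than that on the substituted carbon at carbon path, 4.7 kcal/mol.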